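`CO[C:2](=O)[C@@:3]1(C)[CH:5]=[CH:6][C:1](c2ccc(Br)cc2)=[CH:9]1>>CO[C:2](=O)[C@@H:5]1[C:3](C)=[CH:9][C:1](c2ccc(Br)cc2)=[CH:6]1`

`CO[C:2](=O)[C@@:3]1(C)[CH:5]=[CH:6][C:1](c2cc(F)cc(F)c2)=[CH:9]1>>CO[C:2](=O)[C@@H:5]1[C:3](C)=[CH:9][C:1](c2cc(F)cc(F)c2)=[CH:6]1`

The two reactions shown share their class: either one, taken from left to right as drawn, is a [1,5]-sigmatropic shift of an acyl group around a cyclopentadiene ring.

The 4-bromophenyl member and the 3,5-difluorophenyl member share a five-membered carbon ring with two ring double bonds, a methyl group and a methyl ester group, and in both the ring carries one aryl group. On the left-hand side of each reaction stands a cyclopentadiene in which C3 has four bonds to carbon: it carries the methyl group and C2, the carbonyl carbon of the ester group, and it is joined to C5 and C9 in the ring. C5 bears a hydrogen and is double-bonded to C6, and C1 is double-bonded to C9. On the right-hand side stands an isomer in which C5 carries C2 and its hydrogen, and C3 carries the methyl group alone. The bond C2-C5 is new on the right-hand side, and C2-C3 is gone. C3-C9 rises to a double bond, as does C6-C1. C5-C6 drops to a single bond, as does C1-C9. The one group that differs stands on C1: a 4-bromophenyl group in the 4-bromophenyl member, a 3,5-difluorophenyl group in the 3,5-difluorophenyl member. C1 is double-bonded to C9 on the left-hand side and to C6 on the right-hand side. On both sides, C1 is two bonds away from C3 by way of C9, and two bonds away from C5 by way of C6.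

Which member has the lower, that is the more negative, reaction energy is said only for differences above 1.0 kcal/mol; neither kind of energy has structures of its own: structures and harmonic frequencies are those of B3LYP-D3(BJ)/def2-SVP; the reaction energies compared come from the single level B3LYP-D3(BJ)/def2-SVP, for the gas phase; one definition serves both members: right-hand side less left-hand side, taken between the reactant and the product, each at its lowest located minimum; the conditions behind a free energy are an ideal gas at 1 atm for each molecule, and 298.15 K. The reaction energies in electronic energy are -4.4 kcal/mol (the 4-bromophenyl member) and -4.4 kcal/mol (the 3,5-difluorophenyl member); the two are the same to the tenth: too close to call. In free energy, -4.5 kcal/mol is computed as the reaction energy of the 4-bromophenyl member, -3.3 kcal/mol as that of the 3,5-difluorophenyl member; the two differ by 1.2 kcal/mol, with the 4-bromophenyl member the lower. Subtracting the 4-bromophenyl member's reaction energy from the 3,5-difluorophenyl member's gives the energy of a formal exchange: the 3,5-difluorophenyl member's reaction forwards, the 4-bromophenyl member's backwards. The shifts from electronic energy to free energy are -0.1 kcal/mol (the 4-bromophenyl member) and +1.1 kcal/mol (the 3,5-difluorophenyl member); the difference was 0.0 kcal/mol and becomes +1.2 kcal/mol: a change of 1.2 kcal/mol. In this class, where 126 pairs of 121 reactions are counted, 0.4 kcal/mol is the median size of a difference's change, 0.8 kcal/mol that of a reaction energy's shift; in eight pairs out of ten the change is 1.1 kcal/mol or less; a lower member is named in electronic energy in 60 pairs; in free energy that member stays lower in 49, gives way in none, and the call is too close in 11; the pairs counted for the class include this pair. If a pair is a new one of this class, the difference in electronic energy is kept as the estimate in free energy, with 1.1 kcal/mol either way covering eight cases out of ten; of the 60 ranked pairs the ranking survives in 49; for a single reaction energy the median shift is 0.8 kcal/mol: at least twice a difference's 0.4 kcal/mol; the accuracy of the harmonic treatment is not what these counts test. In this pair the difference changes by 1.2 kcal/mol, outside the rule's 1.1 kcal/mol; and a ranking is possible in free energy (the 4-bromophenyl member lower) but not in electronic energy.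

How often such an estimate holds was counted on some computed cases of the class; for further cases it may hold less often.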